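In `C1CC1[N+:6](=[CH2:2])[O-:3].C/[N:8]=[CH:1]/CCC#N>>C[N:8]1[CH2:2][N:6](C2CC2)[O:3][C@H:1]1CCC#N`, two bonds have to be made, C2-N8 and O3-C1. Nothing is severed: C2-N6 drops to a single bond, and so does N8-C1. C2 is the methylene end of the first partner, N6 carries the three-membered ring, and O3 is the oxygen on N6, with N6 and O3 drawn with opposite formal charges. In the second partner, N8 carries a methyl group and C1 a two-carbon chain ending in the cyano group. In the product, N8, C2, N6, O3 and C1 make up a ring of five atoms.

As drawn, from left to right, this step is a 1,3-dipolar cycloaddition of a nitrone to an imine.

The saddle point and the minima on both sides were optimised at B3LYP-D3(BJ)/def2-SVP, and every other level here is a single point on those geometries. At that saddle point the reacting atoms form a ring of five atoms, and its shape is exo. How high is the barrier at the geometry's own level? What value does each of the other levels give for this one saddle point, and what value for the reaction energy? By how much does each barrier differ from the one at the geometry's own level?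

Energies are given in electronic energy at B3LYP-D3(BJ)/def2-SVP in the gas phase and a barrier is counted from the separated molecules, unless something else is named. The calculation starts from a 13.7 kcal/mol barrier above the separated molecules, in electronic energy at B3LYP-D3(BJ)/def2-SVP in the gas phase. The single points come next, one functional after another and one basis set after another. The opening single point yields a 13.7 kcal/mol barrier above the separated molecules, in electronic energy at M06-2X/6-31G(d)//B3LYP-D3(BJ)/def2-SVP in the gas phase. With the second basis set, the same functional yields a 17.5 kcal/mol barrier above the separated molecules, in electronic energy at M06-2X/def2-TZVP//B3LYP-D3(BJ)/def2-SVP in the gas phase. Next in line stands a 12.4 kcal/mol barrier above the separated molecules, in electronic energy at PBE0-D3(BJ)/def2-SVP//B3LYP-D3(BJ)/def2-SVP in the gas phase. The third functional opens with a 14.7 kcal/mol barrier above the separated molecules, in electronic energy at ωB97X-D/def2-SVP//B3LYP-D3(BJ)/def2-SVP in the gas phase. Its second basis set carries an 18.1 kcal/mol barrier above the separated molecules, in electronic energy at ωB97X-D/def2-TZVP//B3LYP-D3(BJ)/def2-SVP in the gas phase.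

Now the reaction energies, in the same order of levels. The geometry's own level returns a reaction energy that comes to -22.3 kcal/mol between the separate, relaxed molecules of the two sides, in electronic energy at B3LYP-D3(BJ)/def2-SVP in the gas phase. The opening single point returns a reaction energy that comes to -31.2 kcal/mol between the separate, relaxed molecules of the two sides, in electronic energy at M06-2X/6-31G(d)//B3LYP-D3(BJ)/def2-SVP in the gas phase. Its companion with the second basis set has a reaction energy that comes to -24.4 kcal/mol between the separate, relaxed molecules of the two sides, in electronic energy at M06-2X/def2-TZVP//B3LYP-D3(BJ)/def2-SVP in the gas phase. The next entry is a reaction energy that comes to -29.1 kcal/mol between the separate, relaxed molecules of the two sides, in electronic energy at PBE0-D3(BJ)/def2-SVP//B3LYP-D3(BJ)/def2-SVP in the gas phase. The third functional begins with a reaction energy that comes to -29.3 kcal/mol between the separate, relaxed molecules of the two sides, in electronic energy at ωB97X-D/def2-SVP//B3LYP-D3(BJ)/def2-SVP in the gas phase. Its second basis set closes the series with a reaction energy that comes to -22.6 kcal/mol between the separate, relaxed molecules of the two sides, in electronic energy at ωB97X-D/def2-TZVP//B3LYP-D3(BJ)/def2-SVP in the gas phase.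

That leaves the barriers level by level against the geometry's own. The opening single point comes up again: set against B3LYP-D3(BJ)/def2-SVP, M06-2X/6-31G(d)//B3LYP-D3(BJ)/def2-SVP moves the barrier, counted from the separated molecules, by 0.0 kcal/mol: the two values count as about the same; both barriers are in electronic energy in the gas phase. For the same functional with the second basis set, set against B3LYP-D3(BJ)/def2-SVP, M06-2X/def2-TZVP//B3LYP-D3(BJ)/def2-SVP raises the barrier, counted from the separated molecules, by 3.8 kcal/mol; both barriers are in electronic energy in the gas phase. The next functional stands on the basis set of the geometry: set against B3LYP-D3(BJ)/def2-SVP, PBE0-D3(BJ)/def2-SVP//B3LYP-D3(BJ)/def2-SVP lowers the barrier, counted from the separated molecules, by 1.3 kcal/mol; both barriers are in electronic energy in the gas phase. The series ends with the third functional and its second basis set: set against B3LYP-D3(BJ)/def2-SVP, ωB97X-D/def2-TZVP//B3LYP-D3(BJ)/def2-SVP raises the barrier, counted from the separated molecules, by 4.4 kcal/mol; both barriers are in electronic energy in the gas phase.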